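Which bonds change in the step `N[CH:3]=O.C=[C:6]=[NH+:8][C-:1]=C>>C=[CH:6][NH:8][C:1](=C)[C:3](N)=O`, and how high is its barrier? One reacting atom is C3, the carbon of formamide, `N[CH:3]=O`: it bears an amino group, a doubly bonded oxygen and H3. The other molecule, `C=[C:6]=[NH+:8][C-:1]=C`, is an open chain of five non-hydrogen atoms with N8 in the middle, and N8 carries a hydrogen and the formal positive charge. On one side of N8 stands C6, which has no hydrogen and is doubly bonded both to N8 and to a methylene carbon. On the other side stands C1, which has no hydrogen, carries the formal negative charge and is doubly bonded to a methylene carbon. A carbon-carbon bond forms, a carbon-hydrogen bond forms, a carbon-hydrogen bond breaks and a carbon-nitrogen double bond becomes a single bond: this step and the other members of its class, steps that start from two molecules, taken from a public data set and computed anew, share this pattern of bonds. The sorting looks at the changing bonds and at which of them share an atom, at nothing beyond in the molecules; the members hold up to 10 non-hydrogen atoms. C3-C1 forms, joining the formamide carbon to the negatively charged end of the chain. C3-H3 breaks and C6-H3 forms, which places the formamide hydrogen on the carbon at the far side of N8. The product, `C=[CH:6][NH:8][C:1](=C)[C:3](N)=O`, is one neutral open-chain molecule with no formal charges: C3 is now the carbonyl carbon of a primary amide, C1 bears that amide, N8 and its methylene carbon, and C6 bears the former H3, N8 and its methylene carbon. In this class two molecules meet at the saddle point; level, geometries and harmonic frequencies: B3LYP-D3(BJ)/def2-SVP, gas phase; both barriers count from the separated molecules. To the electronic barrier is added the change in zero-point energy, the energy that a molecule's vibrations keep even at absolute zero. This step has an electronic barrier of 4.5 kcal/mol; with zero-point energy it stands at 4.3 kcal/mol: a correction of -0.2 kcal/mol. The class is counted over 64 steps: their median correction is -0.9 kcal/mol, and four in five of them fall between -1.6 kcal/mol and -0.2 kcal/mol; the step told here lies at the upper end of that range. An estimate for a further step of the class: its electronic barrier with 0.9 kcal/mol taken off, give or take 0.7 kcal/mol; at least four counted steps in five bear that out. What the median correction gives here, 3.6 kcal/mol, misses the computed 4.3 kcal/mol by 0.7 kcal/mol: inside the margin.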